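The bonds to be made and broken stand between the labelled atoms of `CO[B:6](OC)[CH2:3][C:2](C1CCC1)=[O:7]>>CO[B:6](OC)[O:7][C:2](C1CCC1)=[CH2:3]`. B6-O7 forms, joining boron to the carbonyl oxygen. B6-C3 breaks, parting boron from the carbon next to the carbonyl group. As drawn, from left to right, this step is a 1,3-shift of boron from carbon to oxygen in an alpha-boryl ketone. The reactant `CO[B:6]([CH2:3][C:2](=[O:7])C1CCC1)OC` is a ketone: its carbonyl carbon C2 carries O7 as a double-bonded oxygen, C3 as a methylene carbon, and a cyclobutyl group. That cyclobutyl group is a saturated ring of four carbon atoms, and it stays intact on both sides of the arrow. C3 bears two hydrogen atoms and the boron atom B6, so the connections run from B6 to C3, from C3 to C2 and from C2 to O7. B6 in turn bears two methoxy groups, and these remain on it throughout. Each methoxy group joins B6 through its oxygen atom. In the reactant B6 therefore has three neighbours: two oxygen atoms and one carbon atom. Neither reactant nor product carries a formal charge. The product `[CH2:3]=[C:2]([O:7][B:6](OC)OC)C1CCC1` is an isomer of the reactant. There B6 again has three neighbours, now all oxygen: the two methoxy oxygens and O7. O7, a terminal oxygen in the reactant, now bridges B6 and C2. The two carbon atoms C2 and C3 and the oxygen O7 form the three-atom frame across which boron passes, from one end to the other. C3-C2 rises to a double bond, and C2-O7 drops to a single bond. C3 becomes a methylene end, with its two hydrogen atoms and C2 as its sole neighbours. C2 keeps the cyclobutyl group and now carries a double bond to C3 and a single bond to O7. One bond forms, one breaks, and two change their order, all in the same step among the atoms B6, C3, C2 and O7. How far a bond has come means the share that it has made of its change in Wiberg bond order between the path's two ends; energies are electronic, at B3LYP-D3(BJ)/def2-SVP, in the gas phase, counted from the minimum at the reactant end of the path. 29.1 kcal/mol is the barrier, -9.9 kcal/mol the reaction energy. The saddle point has B6-O7 at 1.58 Å (bond order 0.65) and B6-C3 at 1.89 Å (bond order 0.50). 53%: so far, on the mean, the two forming and breaking bonds have come at the saddle point; over 32 steps of the class, computed alike, the median is 52%, and the middle eight tenths run from 50% to 54%: this step lies at the upper edge of that span, within a point of its end. Of these steps the half with a reaction energy of -14.0 kcal/mol or under has its saddle points at a median of 51%, the other half at 52%: within a point of each other: in this class the two halves do not part; this step is of the less downhill half. Taken class by class, 116 classes computed alike: the classes' saddle points lie at a median of 27% in the third with the most downhill median reaction energies (-107.7 kcal/mol to -31.9 kcal/mol), 40% in the middle third, 51% in the third at the uphill end (-6.0 kcal/mol to +37.8 kcal/mol); this step's class, at -14.0 kcal/mol, belongs to the middle third; for related steps textbooks know this direction, the more downhill the earlier the saddle point, as the Hammond postulate. In this step's class the bonds have come within 2 points of the class's median in eight of ten or more of the steps: so much to allow for on a next step of the class.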